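The bonds to be made in `FC(F)(F)[C:4]#[N+:7][S-:8].C[C:5](c1c(F)c(F)c(F)c(F)c1F)=[O:2]>>C[C@:5]1(c2c(F)c(F)c(F)c(F)c2F)[C:4](C(F)(F)F)=[N:7][S:8][O:2]1` are C4-C5 and S8-O2. As drawn, from left to right, this step is a 1,3-dipolar cycloaddition of a nitrile sulfide to a carbonyl group. This way round is one of two ways in which these two partners could add; calculation alone does not settle which way such partners take in an experiment. The nitrile sulfide `FC(F)(F)[C:4]#[N+:7][S-:8]` is a chain of three atoms, C4, N7 and S8, with a triple bond from C4 to N7. N7 carries a formal positive charge and the terminal S8 a formal negative charge. C4 bears a trifluoromethyl group and has no other substituent. The carbonyl partner `C[C:5](=[O:2])c1c(F)c(F)c(F)c(F)c1F` is a ketone: its carbonyl carbon C5 carries a methyl group and a pentafluorophenyl ring, and O2 is the carbonyl oxygen, joined to C5 by a double bond. In the product `C[C@@:5]1(c2c(F)c(F)c(F)c(F)c2F)[O:2][S:8][N:7]=[C:4]1C(F)(F)F`, C5, C4, N7, S8 and O2 make up a new five-membered ring. C5-O2 drops to a single bond, and C4-N7, drawn triple in the nitrile sulfide, is drawn double in the ring. C5 now bears four different groups, the methyl group, the pentafluorophenyl ring, C4 and O2, and is a stereocentre; C4 bears the trifluoromethyl group, C5 and the double bond to N7; S8 bears N7 and O2. No formal charge remains on N7 or S8. Electronic energies in the gas phase, barriers from the separated molecules; both levels on geometries from B3LYP-D3(BJ)/def2-SVP. This step's barrier reads 16.4 kcal/mol at M06-2X/def2-TZVP and 13.5 kcal/mol at ωB97M-V/def2-TZVP, a move by -2.9 kcal/mol. In its class the 52 steps computed alike have a median move of -1.9 kcal/mol; the middle eight tenths reach from -2.4 kcal/mol to -1.4 kcal/mol: this step lies under the lower end of that span. Take the barrier at M06-2X/def2-TZVP of a next step computed alike and add the median of its class; the barrier at ωB97M-V/def2-TZVP should lie within 0.5 kcal/mol of that: no fewer than eight of ten counted steps lay within the allowance. The bare distance between this step's two barriers is 2.9 kcal/mol; adding the median gives 14.5 kcal/mol and leaves 1.0 kcal/mol: outside the allowance. The 52 steps counted do not include this step.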